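The groups around the reacting atoms can be read from the drawing, `c1c(OC)ccc(c1)[C@H]1[C@@H](/C(C[C@@H](c2ccc(OC)cc2)[N:4]1C)=N/OC)C.[CH3:8][Br:9]>>C[C@H]1[C@H](c2ccc(OC)cc2)[N+:4]([C@@H](C/C1=N\OC)c1ccc(OC)cc1)(C)[CH3:8].[Br-:9]`. In the substrate, N4 is a ring nitrogen that carries a methyl group, and each of its two ring neighbours bears a methoxyphenyl group. One of those neighbours is bonded in turn to a ring carbon with a methyl group. The other partner, bromomethane, offers C8, a methyl carbon bonded to Br9. The new bond N4-C8 forms and C8-Br9 breaks. The drawing shows a substitution of halide by a tertiary amine.

The forecaster reasoned that two neutral molecules would give a charge-separated pair. It expected the groups around N4 to add to the barrier. It reasoned that polarisation by the methoxyphenyl rings would offset that addition, along with the attraction of the two molecules for each other. Bromide should be well developed at the transition state, so the forecaster expected a strongly stretched carbon-bromine bond. The forecaster expected N4-C8 to stay longer than the final ammonium bond, since the groups around N4 should keep the incoming methyl group at some distance.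

The calculation puts the bromomethane at C8-Br9 at 1.94 Å in the path's first minimum. The optimised saddle point has lengths of 1.97 Å for N4-C8 and 2.47 Å for C8-Br9 in the transition structure, with N4-C8-Br9 at 179° at the saddle. For the forming bond, the blind forecast of 2.08 Å for N4-C8 at the transition state came out 0.11 Å too long. The guess of 2.47 Å for C8-Br9 came out right to the printed digit. The product has N4-C8 measuring 1.50 Å at the path's end.

How far have the two bonds changed at the saddle point? GFN2-xTB yielded both the charges and the Wiberg bond orders. The computed structure carries N4-C8 with a bond order of 0.38 at the saddle point and C8-Br9 with a bond order of 0.55. Which partner gives electrons? The substrate has given up charge at the saddle point, and the bromomethane has taken up charge at the saddle point.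

How high is the climb? Barriers count from the separate molecules, as gas-phase electronic energy, unless said otherwise. A neural network potential named OrbMol v2 provided the geometries and energies. The calculation arrives at a barrier that comes to 25.0 kcal/mol. The blind forecast of 17.0 kcal/mol for the barrier was 8.0 kcal/mol too low. The path began from one starting conformer. The potential imitates ωB97M-V in def2-TZVPD.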